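Exam question: how high is the barrier of the step `CC(C)Oc1cc[c:3]([N+:4]#[C-:1])cc1>>CC(C)Oc1cc[c:3]([C:1]#[N:4])cc1`, and what does its transition state look like?

The forecaster saw the two structures, the changing bonds, the level and the medium, and it saw no number of the calculation. The drawing offers the following. A six-membered ring carries two groups para to each other, an isopropoxy group and the isocyano group. The ring carbon C3 is bonded to N4, and N4 is bonded to the terminal carbon C1. As drawn, N4 bears a formal positive charge and C1 a formal negative one. On the product side C1 stands on the ring and N4 is the terminal atom of a cyano group. The C3-N4 bond breaks and the new C3-C1 bond forms. As drawn, from left to right, this step is a rearrangement of an isocyanide to a nitrile.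

The forecaster pictured the ring carbon C3 bridging the two atoms of the diatomic unit as that unit rotates. It reasoned that the pi system of the ring might support this bridging arrangement somewhat. The forecaster reasoned that the para isopropoxy group should push electron density into the ring and mildly ease the partial positive charge expected at C3 as C3-N4 loosens. The forecaster reasoned that the carbon-nitrogen triple bond should persist throughout the shift. The forecaster inferred a firm figure for the barrier from these thoughts. For the geometry it pictured a near-symmetric bridged arrangement with C3, N4 and C1 all close to one another. It expected C3-N4 to be clearly stretched beyond a normal single bond, and it expected C3-C1 to be still long, with the migrating carbon roughly midway between the two ends of the diatomic. The forecaster thought the bridged structure would be intermediate between the two sides of the path, and it concluded that the transition state would be central.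

Now the calculation. In it, the path has a single stage, and the saddle point carries a single imaginary frequency of 395i cm-1. Along that mode, C3-N4 makes up 88% of the stretching of the two forming and breaking bonds in the imaginary mode, while C3-C1 makes up 12% of the stretching of the two forming and breaking bonds in the imaginary mode.

The geometry comes next, beginning with the bond that breaks. The reactant has a C3-N4 distance of 1.38 Å at the reactant end of the path. The saddle point has a C3-N4 distance of 1.81 Å at the transition state. On this distance, the forecast of 1.80 Å for C3-N4 is 0.01 Å shorter than the calculated value and counts as a hit.

The bond that forms is the second distance to read. The product has a C3-C1 distance of 1.43 Å at the product end of the path. The saddle point has a C3-C1 distance of 1.62 Å at the transition state. The forecast of 1.85 Å for C3-C1 is 0.23 Å longer than the calculated value.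

To describe the bonding at the saddle point, charges are IAO charges and bond orders are Wiberg bond orders in the IAO basis, at B3LYP-D3(BJ)/def2-SVP. The optimised structure has C3-C1 with a bond order of 0.72 at the transition state and C3-N4 with a bond order of 0.42. Measured against the two ends of the path, C3-C1 has made 65% of its change in bond order, and C3-N4 has made 62% of its change in bond order. On average the two forming and breaking bonds stand at 63% of their change in bond order, with a synchronicity of 0.97 at the transition state. As to the place of the saddle point along the path, the blind forecast that the transition state would be central does not hold: this is a late transition state.

With the geometry in hand, the energies are the remaining part of the answer. Energies are given in electronic energy at ωB97M-V/def2-TZVP//B3LYP-D3(BJ)/def2-SVP in the gas phase, unless something else is named, and a barrier is counted from the reactant at its lowest located minimum. For the step as a whole, the calculation has a reaction energy in electronic energy between the separate, relaxed molecules of the two sides at ωB97M-V/def2-TZVP//B3LYP-D3(BJ)/def2-SVP in the gas phase that comes to -20.8 kcal/mol.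

Two continuum media serve as a check on the gas-phase climb. Going from the gas phase to the SMD (solvation model based on density) continuum model of acetonitrile at B3LYP-D3(BJ)/def2-SVP, in electronic energy, moves the barrier, counted from the reactant at its lowest located minimum, by 0.7 kcal/mol, which counts as about the same. Going from the gas phase to the SMD (solvation model based on density) continuum model of toluene at B3LYP-D3(BJ)/def2-SVP, in electronic energy, moves the barrier, counted from the reactant at its lowest located minimum, by 0.4 kcal/mol, which counts as about the same.

The last question is the height of the climb across the methods. With the saddle point and the minima on both sides kept as optimised at B3LYP-D3(BJ)/def2-SVP, the barrier in electronic energy above the reactant at its lowest located minimum in the gas phase comes to 41.4 kcal/mol at B3LYP-D3(BJ)/def2-SVP, 38.3 kcal/mol at M06-2X/6-31G(d), 37.9 kcal/mol at M06-2X/def2-TZVP, 38.5 kcal/mol at ωB97X-D/def2-TZVP and 36.8 kcal/mol at ωB97M-V/def2-TZVP. The blind forecast of 36.0 kcal/mol for the barrier in electronic energy above the reactant at its lowest located minimum at ωB97M-V/def2-TZVP//B3LYP-D3(BJ)/def2-SVP in the gas phase lies 0.8 kcal/mol under the calculated value and counts as a hit.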